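For the bonds of `c1c2c(-c3c(c(OC)c([c:5]c3[C@H]([C@@H]([C@H](C)C2)C)O)OC[CH:4]=[CH2:2])OC)c(O)c(c1OC)OC>>O(c1c(O)c2c(cc1OC)C[C@H]([C@H]([C@H](O)c1[c:5]3[C@@H:4](COc3c(c(OC)c-21)OC)[CH2:2])C)C)C`, C4-C5 has to be made and none is drawn as breaking. C2-C4 turns into a single bond. In the reactant, the unpaired electron sits on C5, a ring carbon with no hydrogen. One ring neighbour of C5 carries the allyloxy group, whose oxygen is joined through a methylene to C4, the inner carbon of the double bond; C2 is the terminal methylene. The other ring neighbour of C5 carries the carbon with the hydroxyl group.

The two arene rings belong to an eight-membered ring with two methyl groups and that hydroxyl group on it. As drawn, the step is an attack of an aryl radical on an allyl group that makes a five-membered ring. In the product, C4 is a new stereocentre, and the unpaired electron stands on C2, a methylene outside the new ring.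

Three questions are open. How close are C4 and C5 in the transition structure, and what has happened there to the double bond? What is the barrier? Where does the step finish?

The double bond appears as C2-C4 at 1.32 Å at the reactant end of the path. For the closing pair of atoms, the computed structure has C4-C5 of length 2.34 Å at the transition state, next to C2-C4 at 1.34 Å at the transition state. The new ring carries C4-C5 of length 1.53 Å at the end of the path, with a C2-C4 length of 1.48 Å at the product end.

Now the energies: numbers mean gas-phase free energy (low modes treated after Grimme, 298 K, 1 atm), measured from the minimum at the start of the path. A neural network potential named OrbMol v2 gave both energies and geometries. The ring closure has a 2.5 kcal/mol barrier. For the whole step, the computation yields a reaction energy of -32.6 kcal/mol, from one end of the path to the other. The path began from one starting conformer. The potential approximates ωB97M-V/def2-TZVPD.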